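All four paths start from the same two molecules: the diene `Cl[C:2]1=[CH:8][CH:4]=[CH:6]CC1` and the aldehyde `O=C[CH:7]=[CH2:1]`. The diene is a ring of six carbons. Its C2 carries the chlorine and is double-bonded to C8; C8 is joined to C4, and C4 is double-bonded to C6. The two remaining ring carbons are methylene groups that link C6 back to C2. In the aldehyde, C7 carries the aldehyde group and is double-bonded to C1, the methylene end.

The changes in bonding are common ground as well. Two new carbon-carbon bonds form, one at C2 and one at C6, and they end on the two alkene carbons of the aldehyde. C7-C1 drops to a single bond, C2-C8 and C4-C6 drop to single bonds, and C8-C4 rises to a double bond. The reacting atoms form a ring of six atoms at the transition state of each path, and in each transition state the aldehyde's carbonyl group is s-cis to the reacting C7-C1 double bond.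

Where, then, do the paths part? Two choices remain. One is the pairing of atoms: on the ortho paths C2-C7 and C6-C1 form, and on the meta paths C2-C1 and C6-C7 form. The other leaves the bonds as they are and goes by name alone: a path is endo or exo. That makes four products: endo ortho `O=C[C@@H]1C[C@@H]2C=C[C@@]1(Cl)CC2`, exo meta `O=C[C@@H]1C[C@@]2(Cl)C=C[C@@H]1CC2`, exo ortho `O=C[C@@H]1C[C@H]2C=C[C@]1(Cl)CC2` and endo meta `O=C[C@H]1C[C@@]2(Cl)C=C[C@@H]1CC2`. With labels, the endo ortho path is `Cl[C:2]1=[CH:8][CH:4]=[CH:6]CC1.O=C[CH:7]=[CH2:1]>>O=C[C@H:7]1[C@:2]2(Cl)CC[C@@H:6]([CH:4]=[CH:8]2)[CH2:1]1`, and the exo meta path is `Cl[C:2]1=[CH:8][CH:4]=[CH:6]CC1.O=C[CH:7]=[CH2:1]>>O=C[C@H:7]1[C@H:6]2CC[C@:2](Cl)([CH:8]=[CH:4]2)[CH2:1]1`. Which path has the lowest barrier? And within one pairing of atoms, what does the choice between endo and exo do to the barrier?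

How far have the new bonds come on each path, and how high is each barrier? Charges are IAO charges and bond orders are Wiberg bond orders in the IAO basis, at B3LYP-D3(BJ)/def2-SVP. For the heights, the level is ωB97M-V/def2-TZVP//B3LYP-D3(BJ)/def2-SVP in the gas phase and the energies are given in electronic energy, unless something else is named; a barrier is counted from the separated molecules.

Start with the endo ortho path, whose new bonds are C2-C7 and C6-C1. The two forming bonds have made 34% of their change in bond order on average at the transition state of the endo ortho path. This path has a barrier on the endo ortho path of 16.4 kcal/mol in electronic energy above the separated molecules at ωB97M-V/def2-TZVP//B3LYP-D3(BJ)/def2-SVP in the gas phase.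

The exo meta path joins the other pairs, C2-C1 and C6-C7. The two forming bonds have made 34% of their change in bond order on average at the transition state of the exo meta path. The calculation gives a barrier on the exo meta path of 19.1 kcal/mol in electronic energy above the separated molecules at ωB97M-V/def2-TZVP//B3LYP-D3(BJ)/def2-SVP in the gas phase.

The exo ortho path returns to C2-C7 and C6-C1. The two forming bonds have made 34% of their change in bond order on average at the transition state of the exo ortho path. Here the computed height is a barrier on the exo ortho path of 18.5 kcal/mol in electronic energy above the separated molecules at ωB97M-V/def2-TZVP//B3LYP-D3(BJ)/def2-SVP in the gas phase.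

The endo meta path remains, again with C2-C1 and C6-C7. The two forming bonds have made 34% of their change in bond order on average at the transition state of the endo meta path. It comes to a barrier on the endo meta path of 17.7 kcal/mol in electronic energy above the separated molecules at ωB97M-V/def2-TZVP//B3LYP-D3(BJ)/def2-SVP in the gas phase.

With all four heights in place, how do the paths stand against one another? The lowest barrier in electronic energy above the separated molecules at ωB97M-V/def2-TZVP//B3LYP-D3(BJ)/def2-SVP in the gas phase in the series is 16.4 kcal/mol, on the endo ortho path. The endo ortho path is favoured over the endo meta path, of the paths computed. From the endo meta path to the endo ortho path the barrier in electronic energy above the separated molecules at ωB97M-V/def2-TZVP//B3LYP-D3(BJ)/def2-SVP in the gas phase goes down by 1.3 kcal/mol, from 17.7 kcal/mol to 16.4 kcal/mol. The four barriers span a range of 2.7 kcal/mol between the lowest and the highest value of the barrier in electronic energy above the separated molecules at ωB97M-V/def2-TZVP//B3LYP-D3(BJ)/def2-SVP in the gas phase in the series.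

What does the choice between endo and exo do within each pairing? For the ortho pairing, the barrier in electronic energy above the separated molecules at ωB97M-V/def2-TZVP//B3LYP-D3(BJ)/def2-SVP in the gas phase on the endo ortho path, 16.4 kcal/mol, is lower than that on the exo ortho path, 18.5 kcal/mol. For the meta pairing, the barrier in electronic energy above the separated molecules at ωB97M-V/def2-TZVP//B3LYP-D3(BJ)/def2-SVP in the gas phase on the exo meta path, 19.1 kcal/mol, is higher than that on the endo meta path, 17.7 kcal/mol.

What sets the four transition states apart? Do the two new bonds of a path develop at one pace? In rising order of the synchronicity at the transition state: the endo ortho path, 0.58; the exo ortho path, 0.65; the endo meta path, 0.74, and the exo meta path, 0.75, about the same.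

Which of the two new bonds has come further on each path? For the ortho pairing, C6-C1 is further along than C2-C7 at the transition state of the endo ortho path, and C6-C1 is further along than C2-C7 at the transition state of the exo ortho path. For the meta pairing, C2-C1 is further along than C6-C7 at the transition state of the exo meta path, and C2-C1 is further along than C6-C7 at the transition state of the endo meta path.

Where along the way from the two molecules to the product do these structures stand? The transition state is early in all four paths.

What charge does C2, the carbon with the chlorine, carry at these structures? The optimised structures have C2 with a charge of 0.02 e at the transition state of the endo ortho path, beside C2 with a charge of 0.04 e at the transition state of the exo meta path. Next come C2 with a charge of 0.04 e at the transition state of the exo ortho path and C2 with a charge of 0.03 e at the transition state of the endo meta path.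

And C1, the methylene end of the aldehyde? The calculation has C1 with a charge of -0.24 e at the transition state of the endo ortho path, beside C1 with a charge of -0.24 e at the transition state of the exo meta path. Next come C1 with a charge of -0.23 e at the transition state of the exo ortho path and C1 with a charge of -0.24 e at the transition state of the endo meta path.

One question remains: what are the reaction energies of the four products? Set side by side, in rising order of the reaction energy in electronic energy between the separate, relaxed molecules of the two sides at ωB97M-V/def2-TZVP//B3LYP-D3(BJ)/def2-SVP in the gas phase: the endo meta path, -37.9 kcal/mol, and the exo meta path, -37.9 kcal/mol, and the endo ortho path, -37.1 kcal/mol, and the exo ortho path, -37.1 kcal/mol, about the same.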